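The 4-chlorophenyl member: `C[N:3]=[N+:7]=[N-:2].Clc1ccc([C:8]#[CH:9])cc1>>C[n:3]1[n:7][n:2][c:8](-c2ccc(Cl)cc2)[cH:9]1`

The oxazol-2-yl member: `C[N:3]=[N+:7]=[N-:2].c1coc([C:8]#[CH:9])n1>>C[n:3]1[n:7][n:2][c:8](-c2ncco2)[cH:9]1`

Read from left to right, both reactions drawn here are of one class: each is a 1,3-dipolar cycloaddition of an azide to an alkyne.

Single change between the two: the group on C8. The 4-chlorophenyl member carries a benzene ring with chlorine at the position opposite the alkyne. The oxazol-2-yl member carries a five-membered ring holding one oxygen and one nitrogen, attached through the carbon that stands between those two atoms. Everything else is shared. Methyl azide is the partner in both: a chain of three nitrogens, with the methyl on N3, a formal plus charge on N7 and a formal minus charge on N2. Each alkyne is terminal: C9 carries a hydrogen, and C9-C8 is drawn as a triple bond. In both reactions two bonds form, N3-C9 and N2-C8, and no bond breaks. N3-N7, N7-N2 and C9-C8 all stay in place as links of the new ring. The varied group stands directly on a reacting atom: C8 gains the N2-C8 bond. Each product is a triazole, a five-membered ring of N3, N7, N2, C8 and C9, with the methyl on N3 and a hydrogen on C9.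

One set of geometries, from B3LYP-D3(BJ)/def2-SVP, serves both levels; which barrier is the lower is said only for gaps over 1.0 kcal/mol; the kind of energy and the medium stay the same throughout: electronic energy, in the gas phase; the zero of both barriers is the separated molecules. At M06-2X/def2-TZVP, the 4-chlorophenyl member has a barrier of 22.6 kcal/mol and the oxazol-2-yl member one of 20.8 kcal/mol; between the two lies a gap of 1.8 kcal/mol, the oxazol-2-yl member being the lower. The barriers at ωB97M-V/def2-TZVP are 20.2 kcal/mol for the 4-chlorophenyl member and 18.5 kcal/mol for the oxazol-2-yl member; the oxazol-2-yl member's is the lower by 1.7 kcal/mol. The barriers move by -2.4 kcal/mol for the 4-chlorophenyl member and by -2.3 kcal/mol for the oxazol-2-yl member between M06-2X/def2-TZVP and ωB97M-V/def2-TZVP; the oxazol-2-yl member's barrier less the 4-chlorophenyl member's makes a gap of -1.8 kcal/mol before the change and of -1.7 kcal/mol after, a move of 0.1 kcal/mol. With 420 pairs of 327 reactions of this class counted, a gap moves by 0.1 kcal/mol in the median where a barrier moves by 2.6 kcal/mol (sizes alone), and by 0.3 kcal/mol or less in eight pairs of ten; of the 229 pairs whose gap is called at M06-2X/def2-TZVP, the order at ωB97M-V/def2-TZVP is the same in 217, the reverse in none and too close to call in 12; this pair is one of those counted. For a further pair of this class, carry the gap over from M06-2X/def2-TZVP to ωB97M-V/def2-TZVP unchanged and allow 0.3 kcal/mol, which covers eight cases of ten; a single barrier is another matter: its median move, 2.6 kcal/mol, is at least twice the gap's, 0.1 kcal/mol; what is counted is what the change of level does to a pair's gap, not the error of either level. For this pair the gap's move is 0.1 kcal/mol: within the 0.3 kcal/mol that covers eight cases of ten; the pair's order holds: the oxazol-2-yl member has the lower barrier at M06-2X/def2-TZVP and at ωB97M-V/def2-TZVP.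

How often such an estimate holds was counted on some computed cases of the class; for further cases it may hold less often.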